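I start with what is drawn. `C/[N+:4]([O-:6])=[CH:7]/c1cccc(Cl)c1` carries a methyl group on N4, O6 on that same nitrogen, and a chlorine-bearing phenyl ring on C7. N4 has a formal plus charge and O6 a formal minus charge. `CC(=O)[C:9]#[CH:8]` carries an acetyl group on C9, and C8 bears a hydrogen. The product is `CC(=O)[C:9]1=[CH:8][C@@H:7](c2cccc(Cl)c2)[N:4](C)[O:6]1`.

So I can say which bonds change as drawn. Two bonds form: C7-C8 and O6-C9. C7-N4 drops to a single bond. C8-C9 is triple on the left and double on the right. In the product, C7, C8, C9, O6 and N4 make a five-membered ring. The step drawn here, read from left to right, is a 1,3-dipolar cycloaddition of a nitrone to an alkyne.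

The saddle point and the minima on both sides were optimised at B3LYP-D3(BJ)/def2-SVP in the gas phase. Every other level is a single point on those geometries. I have three questions. How high is the barrier at the geometry's own level? What does each other level give? How far does each stand from the geometry's own number?

Now to energies: unless the sentence names something else, read every energy as electronic energy at B3LYP-D3(BJ)/def2-SVP in the gas phase and every barrier as measured from the separated molecules. For the saddle point I begin with a barrier of 6.5 kcal/mol in electronic energy above the separated molecules at B3LYP-D3(BJ)/def2-SVP in the gas phase. I take the single points one by one. The calculation next has a barrier of 14.7 kcal/mol in electronic energy above the separated molecules at B3LYP/def2-SVP//B3LYP-D3(BJ)/def2-SVP in the gas phase. Changing the basis set brings a barrier of 11.3 kcal/mol in electronic energy above the separated molecules at B3LYP-D3(BJ)/def2-TZVP//B3LYP-D3(BJ)/def2-SVP in the gas phase. Then I turn to the other names, and there stands a barrier of 8.5 kcal/mol in electronic energy above the separated molecules at ωB97X-D/def2-SVP//B3LYP-D3(BJ)/def2-SVP in the gas phase. The remaining level gives a barrier of 11.2 kcal/mol in electronic energy above the separated molecules at ωB97M-V/def2-TZVP//B3LYP-D3(BJ)/def2-SVP in the gas phase.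

Now the reaction energies, in the same order. The product side begins with a -47.8 kcal/mol reaction energy in electronic energy between the separate, relaxed molecules of the two sides at B3LYP-D3(BJ)/def2-SVP in the gas phase. Next comes a -41.3 kcal/mol reaction energy in electronic energy between the separate, relaxed molecules of the two sides at B3LYP/def2-SVP//B3LYP-D3(BJ)/def2-SVP in the gas phase. Then I have a -40.1 kcal/mol reaction energy in electronic energy between the separate, relaxed molecules of the two sides at B3LYP-D3(BJ)/def2-TZVP//B3LYP-D3(BJ)/def2-SVP in the gas phase. After that stands a -54.3 kcal/mol reaction energy in electronic energy between the separate, relaxed molecules of the two sides at ωB97X-D/def2-SVP//B3LYP-D3(BJ)/def2-SVP in the gas phase. The remaining level gives a -49.8 kcal/mol reaction energy in electronic energy between the separate, relaxed molecules of the two sides at ωB97M-V/def2-TZVP//B3LYP-D3(BJ)/def2-SVP in the gas phase.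

Now I return to the barrier and set each level against the geometry's own. What does the dispersion term do? At B3LYP-D3(BJ)/def2-SVP, in electronic energy, the D3(BJ) dispersion term lowers the barrier, counted from the separated molecules, by 8.2 kcal/mol. And the basis set? Going from B3LYP-D3(BJ)/def2-SVP to B3LYP-D3(BJ)/def2-TZVP//B3LYP-D3(BJ)/def2-SVP, in electronic energy in the gas phase, raises the barrier, counted from the separated molecules, by 4.8 kcal/mol. Next I change the name and keep the basis set: going from B3LYP-D3(BJ)/def2-SVP to ωB97X-D/def2-SVP//B3LYP-D3(BJ)/def2-SVP, in electronic energy in the gas phase, raises the barrier, counted from the separated molecules, by 2.0 kcal/mol. Then name and basis set both change: going from B3LYP-D3(BJ)/def2-SVP to ωB97M-V/def2-TZVP//B3LYP-D3(BJ)/def2-SVP, in electronic energy in the gas phase, raises the barrier, counted from the separated molecules, by 4.7 kcal/mol.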